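`Br[C:3]#[N+:8][O-:9].C/[N:4]=[CH:7]/CC(F)(F)F>>C[N:4]1[C:3](Br)=[N:8][O:9][C@@H:7]1CC(F)(F)F`

`[CH:3]#[N+:8][O-:9].C/[N:4]=[CH:7]/CC(F)(F)F>>C[N:4]1[CH:3]=[N:8][O:9][C@@H:7]1CC(F)(F)F`

The two reactions drawn here belong to one class: read from left to right, each is a 1,3-dipolar cycloaddition of a nitrile oxide to an imine.

The one change between the two structures sits on C3 of the nitrile oxide: the bromo member carries a bromine atom there, the hydrogen member a hydrogen atom. Apart from that atom, the nitrile oxide is the same chain in both: C3 triple-bonded to N8, which has the formal plus charge, and N8 single-bonded to O9, which has the formal minus charge. The partner is the same imine in both members, with N4 double-bonded to C7, a methyl group on N4, and a hydrogen atom and a trifluoroethyl group on C7. Two bonds form in each member: C3-N4 and O9-C7. No bond breaks as drawn. C3-N8 is drawn triple in the reactant and double in the product, and N4-C7 drops to a single bond. The changed group stands directly on C3, one end of the new bond C3-N4. Each product is a neutral five-membered ring running C3, N8, O9, C7, N4. The bromine or hydrogen atom stays on C3, the methyl group on N4 and the trifluoroethyl group on C7, which is now a stereocentre, drawn as one configuration.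

A gap is called only where it is larger than 1.0 kcal/mol; both media use one set of geometries, optimised in the gas phase; either member's barrier starts from the separated molecules; every barrier below is an electronic energy at B3LYP-D3(BJ)/def2-SVP.

In the gas phase one finds a barrier of 4.6 kcal/mol for the bromo member and of 9.0 kcal/mol for the hydrogen member; the gap is 4.4 kcal/mol, and the lower barrier is the bromo member's.

In a conductor-like polarizable continuum model of toluene, the bromo member has a barrier of 5.6 kcal/mol and the hydrogen member one of 9.9 kcal/mol; between the two lies a gap of 4.3 kcal/mol, the bromo member being the lower.

Between the gas phase and the conductor-like model of toluene the two barriers move by +1.0 kcal/mol (the bromo member) and +0.9 kcal/mol (the hydrogen member); with its sign, as the hydrogen member's barrier less the bromo member's, the gap reads +4.4 kcal/mol and then +4.3 kcal/mol: a move of 0.1 kcal/mol.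

With 69 pairs of 60 reactions of this class counted, the same change of medium moves a barrier by 1.3 kcal/mol in the median and a pair's gap by 0.2 kcal/mol, sizes without sign; eight of ten gaps move by 0.9 kcal/mol or less; counted over the 58 pairs whose gap is called in the gas phase: the same order in the conductor-like model of toluene in 54, the other order in none, too close to call in 4; this pair is among those counted.

Should a further pair of this class come up, the gap in the conductor-like model of toluene is estimated as the gap in the gas phase, plus or minus 0.9 kcal/mol in eight cases of ten; against a gap's 0.2 kcal/mol, a barrier's own median move is 1.3 kcal/mol: twice as much or more; the 0.9 kcal/mol comes from the spread of the gaps' moves and says nothing of the error of the continuum model.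

For this pair the gap's move is 0.1 kcal/mol: within the 0.9 kcal/mol that covers eight cases of ten; the pair's order holds: the bromo member has the lower barrier in the gas phase and in the conductor-like model of toluene.

How often such an estimate holds was counted on some computed cases of the class; for further cases it may hold less often.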